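The reaction `COC(=O)[C:5]1=[C:6](c2cccc(F)c2)[N:8](C)[C:3](=[O:10])[C:1]1=[O:4]>>COC(=O)[C:5](/[C:6](c1cccc(F)c1)=[N:8]/C)=[C:1]=[O:4].[C-:3]#[O+:10]` asks for two bonds to be broken, N8-C3 and C3-C1. The step drawn here, read from left to right, is a loss of carbon monoxide from a pyrrole-2,3-dione to an imidoylketene. The reactant `COC(=O)[C:5]1=[C:6](c2cccc(F)c2)[N:8](C)[C:3](=[O:10])[C:1]1=[O:4]` is built on a five-membered ring whose members run N8, C3, C1, C5, C6 and back to N8. N8 is the ring nitrogen and carries a methyl group. C3 is a carbonyl carbon, double-bonded to O10 and singly bonded to N8 and C1. C1 is a second carbonyl carbon, double-bonded to O4, so the two carbonyl groups stand on adjacent ring atoms. C5 carries the methyl ester group and is double-bonded to C6. C6 is bonded to N8 and carries a phenyl ring with fluorine in the meta position. Both bonds that break end at C3, so C3 leaves the ring bearing O10 alone. That fragment is carbon monoxide, `[C-:3]#[O+:10]`: C3-O10, drawn double in the reactant, is drawn triple here, with a formal minus charge on C3 and a formal plus charge on O10. The five-membered ring is gone in the organic product `C/[N:8]=[C:6](/[C:5](=[C:1]=[O:4])C(=O)OC)c1cccc(F)c1`, which is an open chain. In it, N8-C6 rises to a double bond, giving an imine whose nitrogen keeps its methyl group and whose carbon C6 keeps the fluorophenyl ring. C5-C6 drops to a single bond. C1-C5 rises to a double bond, and C5, still bearing the ester group, forms the ketene unit with C1, still bearing O4. Both barriers are electronic energies in the gas phase, counted from the reactant at its lowest located minimum, on geometries from B3LYP-D3(BJ)/def2-SVP. This step's barrier reads 46.2 kcal/mol at B3LYP/def2-SVP and 45.4 kcal/mol at B3LYP-D3(BJ)/def2-SVP, a move by -0.8 kcal/mol. The class's own record, 125 steps computed alike: a median move of -0.6 kcal/mol, eight of ten from -1.1 kcal/mol to -0.2 kcal/mol: this step lies inside that span. What to allow for on a next step of this class computed alike: 0.5 kcal/mol around the barrier at B3LYP/def2-SVP with the class's median added, as in eight of ten or more of these steps. For this step the sum is 45.6 kcal/mol and the barrier at B3LYP-D3(BJ)/def2-SVP 45.4 kcal/mol: 0.2 kcal/mol apart, within the allowance; with nothing added the two barriers lie 0.8 kcal/mol apart; this step is one of the 125 steps counted.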